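Study note on one step: `C=C/[CH:7]=[N+:4](/C)[CH2-:6].CCOC[C:8]#[CH:3]>>C=C[C@H:7]1[N:4](C)[CH2:6][CH:3]=[C:8]1COCC`.

The forecaster reasoned that the positively charged N4 and the two carbons flanking it would make a very electron-rich unit, ready to react. As drawn, from left to right, this step is a 1,3-dipolar cycloaddition of an azomethine ylide to an alkyne. Partner A is `C=C/[CH:7]=[N+:4](\[CH2-:6])C`, which bears N4, C6 and C7, and partner B is `[CH:3]#[C:8]COCC`, which bears C3 and C8.

Reading the drawing before going on. In partner A, N4 carries a methyl group and sits between C6 and C7. C6 is a bare methylene end with the formal negative charge, and C7 carries the vinyl group. In partner B, C3 is the terminal carbon of the triple bond, and C8 carries the methylene that leads on to the ether oxygen. Two bonds form, C6-C3 and C7-C8. C8-C3 drops to a double bond and C7-N4 drops to a single bond. The product is a five-membered ring of N4, C6, C3, C8 and C7, with the vinyl group on C7 and the ether side chain on C8.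

The forecaster judged that the ether-bearing methylene would neither activate nor deactivate the triple bond strongly. It expected partner A to react readily all the same. It also expected a real barrier above the complex of the two partners, because partner B would lack an electron-withdrawing group.

The forecaster reasoned that the two ends of partner A would differ. C6 should hold the most localized negative charge and should carry no substituent at all. The vinyl group on C7 should spread charge over a conjugated system and should encumber that end. On partner B, the terminal carbon C3 should be the open end, and C8 should be encumbered by its substituent. The forecaster concluded that C6-C3 would be the shorter bond at the transition state, since it would join the two unencumbered and most reactive atoms. It expected C7-C8 to be the longer bond, since it would join the two substituted atoms.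

The forecaster reasoned that the step would be strongly exothermic, since partner A and a pi bond of partner B would turn into two new sigma bonds and a ring. It concluded that the transition state would come early along the path.

Now the calculation. What follows is electronic energy at ωB97X-D/def2-TZVP on geometries from B3LYP-D3(BJ)/def2-SVP in the gas phase, with each barrier counted from the complex of the two partners, wherever nothing else is named.

How high is the climb? The barrier in electronic energy above the complex of the two partners in the gas phase, always with the saddle point and the minima on both sides as optimised at B3LYP-D3(BJ)/def2-SVP, comes to 4.1 kcal/mol at B3LYP-D3(BJ)/def2-SVP, 5.1 kcal/mol at B3LYP/6-31G(d), 5.4 kcal/mol at B3LYP-D3(BJ)/def2-TZVP, 5.3 kcal/mol at ωB97M-V/def2-TZVP and 6.8 kcal/mol at ωB97X-D/def2-TZVP. The blind forecast of 13.0 kcal/mol for the barrier in electronic energy above the complex of the two partners at ωB97X-D/def2-TZVP//B3LYP-D3(BJ)/def2-SVP in the gas phase turned out 6.2 kcal/mol too high. Across the whole step, the calculation has a -75.4 kcal/mol reaction energy in electronic energy between the minima at the two ends of the path at ωB97X-D/def2-TZVP//B3LYP-D3(BJ)/def2-SVP in the gas phase.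

Getting into the saddle-point geometry is a cost for both partners: the electronic distortion energy of partner A at B3LYP-D3(BJ)/def2-SVP in the gas phase, 5.3 kcal/mol, is smaller than that of partner B, 7.3 kcal/mol. Set against it is an electronic interaction energy of -15.4 kcal/mol between the two distorted partners at the transition state at B3LYP-D3(BJ)/def2-SVP in the gas phase.

Next, the frontier orbitals. Partner A brings the HOMO of partner A at -4.2 eV at B3LYP-D3(BJ)/def2-SVP and the LUMO of partner A at -0.9 eV at B3LYP-D3(BJ)/def2-SVP. Partner B brings the HOMO of partner B at -7.2 eV at B3LYP-D3(BJ)/def2-SVP and the LUMO of partner B at 0.6 eV at B3LYP-D3(BJ)/def2-SVP. Which pairing sits closest? The gap from the HOMO of partner A to the LUMO of partner B at B3LYP-D3(BJ)/def2-SVP, 4.8 eV, is smaller than the gap from the HOMO of partner B to the LUMO of partner A at B3LYP-D3(BJ)/def2-SVP, 6.3 eV.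

On to the geometry. The optimised saddle point has a C7-C8 distance of 2.64 Å at the transition state. The forecast of 2.42 Å for C7-C8 turned out 0.22 Å too short. The other forming bond comes in with a C6-C3 distance of 2.34 Å. The forecast of 2.20 Å for C6-C3 turned out 0.14 Å too short, which counts as a hit. For scale, the finished ring has a C7-C8 distance of 1.52 Å at the product end of the path and a C6-C3 distance of 1.50 Å.

Next, bonding and charge. Charges are IAO charges and bond orders are Wiberg bond orders in the IAO basis, at B3LYP-D3(BJ)/def2-SVP. Along the path the bonds change in one stage. The two forming bonds show a C7-C8 bond order of 0.15 at the transition state and a C6-C3 bond order of 0.26. The bonds within the partners show a C8-C3 bond order of 2.60, a C7-N4 bond order of 1.28 and an N4-C6 bond order of 1.33. Between the partners, partner A has given up 0.13 e of charge at the transition state, and partner B has taken up 0.13 e of charge at the transition state.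

How far along is the saddle point? C7-C8 has made 14% of its change in bond order at the transition state, and C6-C3 has made 24% of its change in bond order. On average the two forming bonds stand at 19% of their change in bond order, and the calculation has a synchronicity of 0.75 at the transition state. The blind forecast that the transition state would be early holds: the transition state is early.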